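Look for the bonds to be made and broken in `COC(=O)[C:6](C#N)=[N+:5]=[N-:7].Br[C:2]#[CH:3]>>COC(=O)[C@@:6]1(C#N)[N:5]=[N:7][C:2](Br)=[CH:3]1`. The step drawn here, read from left to right, is a 1,3-dipolar cycloaddition of a diazo compound to an alkyne. Which bonds form? Two: C6-C3, from the diazo carbon to the hydrogen-bearing alkyne carbon, and N7-C2, from the terminal nitrogen to the bromine-bearing alkyne carbon. No bond breaks. What do the partners bring to those atoms? The diazo compound `COC(=O)[C:6](C#N)=[N+:5]=[N-:7]` carries a methyl ester group and a cyano group on C6. That carbon is doubly bonded to N5, and N5 is doubly bonded to N7. You will see a formal plus charge on N5 and a formal minus charge on N7. The alkyne is `[CH:3]#[C:2]Br`. What has to give way? C3-C2 drops to a double bond, and C6-N5 drops to a single bond. And what do you get? The product `COC(=O)[C@:6]1(C#N)[CH:3]=[C:2](Br)[N:7]=[N:5]1` has a five-membered ring of C6, N5, N7, C2 and C3, and it bears no formal charges. C6 has four single bonds, to N5, C3, the ester carbon and the cyano carbon, and it is a stereocentre, drawn with one defined configuration. No structure was relaxed in a solvent model: each such model acts on the gas-phase geometries as they are; one level serves throughout, B3LYP-D3(BJ)/def2-SVP, and the energies are electronic; every barrier is taken from the separated molecules. For this step the calculation gives a barrier of 17.0 kcal/mol in the gas phase and of 18.3 kcal/mol in a conductor-like polarizable continuum model of toluene: the change of medium shifts the barrier by +1.3 kcal/mol. Among the steps counted for the class, 739 in all, a median shift of +1.0 kcal/mol is found, and a span of +0.1 kcal/mol to +1.7 kcal/mol for eight of ten; this step is one of the counted; it lies within that span. If a further step of this class is in question, the estimate of the barrier in the conductor-like model of toluene is the value in the gas phase plus 1.0 kcal/mol, in most cases within 0.9 kcal/mol, the span's greatest distance from the median; no error of a continuum model is in that margin, only the spread of the shift; more than half of the median shift is margin here (0.9 kcal/mol of 1.0 kcal/mol): the direction carries to a further step, the size much less so. Taking this step as the case, 17.0 kcal/mol plus 1.0 kcal/mol is 18.0 kcal/mol, and the calculation in the conductor-like model of toluene has 18.3 kcal/mol, a distance of 0.3 kcal/mol, inside the margin; without the 1.0 kcal/mol of the rule the gap is 1.3 kcal/mol.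

How often such an estimate holds was counted on some computed cases of the class; for further cases it may hold less often.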